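The question: which bonds change in the step `CC[C:5]#[N+:10][N-:9][C:1](C)=[C:6](C)[CH3:8]>>CC/[CH:5]=[N:10]/[N:9]=[C:1](/C)[C:6](C)=[CH2:8]`, and how high is its barrier? As drawn, C5 carries an ethyl group and is triply bonded to N10, which bears the positive charge. N9 bears the negative charge and is joined to N10 and C1. C1 carries a methyl group and is doubly bonded to C6. C6 carries two methyl groups, and one of these is C8, the carbon that holds H8. The six atoms C5, N10, N9, C1, C6 and C8 form an open chain, with C5 and C8 at its two ends. The step drawn here, read from left to right, is a [1,6] shift of hydrogen from a methyl group, cis to the dipole on the far carbon of the vinyl group, to the nitrile carbon of an N-vinyl nitrile imine, giving an azine. This shift is one of two rival steps of this nitrile imine, and this calculation does not show it to beat the other, ring closure to a 4H-pyrazole. The H8-C8 bond breaks and the H8-C5 bond forms. In the same step C8-C6 rises to a double bond, C6-C1 drops to a single bond and C1-N9 rises to a double bond. The formal charges on N10 and N9 are gone in the product, where C8 is a methylene end and C5 bears the former H8 and the ethyl group along with its double bond to N10. Counted from the reactant at its lowest located minimum: electronic energies, gas phase, geometries from B3LYP-D3(BJ)/def2-SVP throughout. 24.1 kcal/mol at B3LYP-D3(BJ)/def2-SVP, 25.3 kcal/mol at ωB97M-V/def2-TZVP: this step's barrier moves by +1.2 kcal/mol between the two. The moves of 99 steps computed alike in its class have the median +1.3 kcal/mol; eight of ten of those steps lie between -0.2 kcal/mol and +2.3 kcal/mol: this step lies inside that span. The steps scatter around the class's median move, +1.3 kcal/mol, by more than its size, so mind the allowance first; on a next step computed alike the B3LYP-D3(BJ)/def2-SVP barrier and the class's median together estimate the barrier that ωB97M-V/def2-TZVP would give, allowance 1.5 kcal/mol: eight of ten or more of the steps counted came within the allowance. With nothing added this step's barriers at B3LYP-D3(BJ)/def2-SVP and at ωB97M-V/def2-TZVP lie 1.2 kcal/mol apart; adding the median gives 25.4 kcal/mol and leaves 0.1 kcal/mol: within the allowance. The 99 steps counted include this step.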